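`C[C:3]#[N+:5][O-:2].CO[C@@H](C)[CH:6]=[O:1]`

The ring of reacting atoms at the saddle point has five members, C3, N5, O2, C6 and O1, and every bond change of this step lies inside it: `C[C:3]#[N+:5][O-:2].CO[C@@H](C)[CH:6]=[O:1]>>CO[C@@H](C)[C@@H:6]1[O:2][N:5]=[C:3](C)[O:1]1`. The step drawn here, read from left to right, is a 1,3-dipolar cycloaddition of a nitrile oxide to a carbonyl group.

Sort out who brings what. The nitrile oxide is `C[C:3]#[N+:5][O-:2]`, and it supplies three of the ring atoms. C3 is triple-bonded to N5, N5 carries the formal positive charge, and O2, bound to N5, carries the formal negative charge. C3 bears a methyl group as its one substituent. N5 and O2 bear no substituent at all.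

The other molecule is the aldehyde `CO[C@@H](C)[CH:6]=[O:1]`, and it supplies the remaining two ring atoms: C6, the carbonyl carbon, and O1, the carbonyl oxygen. C6 bears one hydrogen. Right next to C6 stands a stereocentre, an unlabelled carbon that bears a methoxy group, a methyl group and a hydrogen. The methoxy oxygen is therefore two bonds away from C6 and belongs to no reacting position. O1 bears nothing apart from its bond to C6.

Now the bonds. Two bonds form. C3-O1 joins the carbon of the nitrile oxide to the carbonyl oxygen. O2-C6 joins the oxygen of the nitrile oxide to the carbonyl carbon. Each end of the nitrile oxide thus takes the carbonyl atom of the other element. None of the bonds in the ring breaks. O1-C6, a double bond in the aldehyde, drops to a single bond. C3-N5 goes from the triple bond of the nitrile oxide to a double bond in the product. N5-O2 is drawn single on both sides.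

The product is `CO[C@@H](C)[C@@H:6]1[O:2][N:5]=[C:3](C)[O:1]1`. Its ring runs from C6 to O2, on to N5, to C3, to O1 and back to C6. No atom in it carries a formal charge. C3 keeps its methyl group and now holds O1 and the double bond to N5. C6 keeps its hydrogen and the side chain with the methoxy group, and it now holds two ring oxygens, O1 and O2. C6 is drawn as a new stereocentre, and the original stereocentre still stands beside it.

How far a bond has come means the share that it has made of its change in Wiberg bond order between the path's two ends; energies are electronic, at B3LYP-D3(BJ)/def2-SVP, in the gas phase, counted from the complex of the two partners. The step has a barrier of 15.1 kcal/mol and a reaction energy of -28.5 kcal/mol. The saddle point has C3-O1 at 1.99 Å (bond order 0.29) and O2-C6 at 2.08 Å (bond order 0.32). At the saddle point the two forming bonds have come 31% of their way on the mean; its class, 50 steps computed alike, has a median of 30%, with eight of ten from 27% to 31%: this step lies at the upper edge of that span, within a point of its end. Halved at the median of their reaction energies, -28.4 kcal/mol, these steps show a median of 29% at the saddle points of the more downhill half and of 31% in the other half: in this class the bonds have come less far at the saddle points of the more downhill steps; this step is of the more downhill half. Three classes computed alike, in the order of their median reaction energies, each with that median and with the median of how far the bonds have come at its saddle points: a 1,3-dipolar cycloaddition of an azomethine imine to an alkyne, 58 steps: -58.4 kcal/mol, 24%; this step's class, 50 steps: -28.4 kcal/mol, 30%; a loss of dihydrogen from a five-membered ring (a 1,4-elimination across the ring), 160 steps: +9.0 kcal/mol, 46%. Within 3 points of the median of this step's class: there lie eight of ten or more of its steps, and so much a next step of the class has to allow for; less far the more downhill that next step is. With the geometries unchanged, a better level, ωB97M-V/def2-TZVP, gives this step a reaction energy of -36.8 kcal/mol. At ωB97M-V/def2-TZVP the median reaction energy for this step's class would be about -38 kcal/mol in place of -28.4 kcal/mol.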